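`F/[CH:7]=[CH:6]/[CH:3]=[CH2:2].CO/[CH:9]=[CH:8]/C=O`

Let us start with the ring in which the bonds change: at the saddle point the reacting atoms C2, C3, C6, C7, C8 and C9 form a ring of six atoms. We draw the two molecules beside it. The diene is `F/[CH:7]=[CH:6]/[CH:3]=[CH2:2]`, with a fluorine atom on C7 and a plain methylene end at C2. Its partner is `CO/[CH:9]=[CH:8]/C=O`, with the methoxy group on C9 and the aldehyde group on C8.

We read the changes off the drawing. C2-C9 forms and C7-C8 forms. C3-C6 rises to a double bond. C2-C3 drops to a single bond, C6-C7 drops to a single bond, and C9-C8 drops to a single bond. What comes out is the cyclohexene `CO[C@H:9]1[CH2:2][CH:3]=[CH:6][C@@H:7](F)[C@@H:8]1C=O`, in which the carbon with the aldehyde group stands between the carbon with fluorine and the carbon with the methoxy group. The transition state that we look at is the exo one, with the diene s-cis.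

Now we need a convention before any energy goes on the board: the level is B3LYP-D3(BJ)/def2-SVP in the gas phase and the energies are given in electronic energy, unless something else is named; a barrier is counted from the separated molecules. The saddle point and the minima on both sides were optimised there, and every other level is a single point on those structures.

What is open? How high is the barrier of this step, and how does the number differ when we hand the same structures to the other levels?

For the geometry's own level we write a barrier of 17.2 kcal/mol in electronic energy above the separated molecules at B3LYP-D3(BJ)/def2-SVP in the gas phase. Next to it we write a barrier of 18.2 kcal/mol in electronic energy above the separated molecules at M06-2X/6-31G(d)//B3LYP-D3(BJ)/def2-SVP in the gas phase. The third entry is a barrier of 14.8 kcal/mol in electronic energy above the separated molecules at PBE0-D3(BJ)/def2-SVP//B3LYP-D3(BJ)/def2-SVP in the gas phase. The fourth entry on the board is a barrier of 24.1 kcal/mol in electronic energy above the separated molecules at ωB97M-V/def2-TZVP//B3LYP-D3(BJ)/def2-SVP in the gas phase.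

Then the reaction energies, in the same order of levels. The calculation finds a -34.7 kcal/mol reaction energy in electronic energy between the separate, relaxed molecules of the two sides at B3LYP-D3(BJ)/def2-SVP in the gas phase. Beside it stands a -42.1 kcal/mol reaction energy in electronic energy between the separate, relaxed molecules of the two sides at M06-2X/6-31G(d)//B3LYP-D3(BJ)/def2-SVP in the gas phase. We continue with a -43.5 kcal/mol reaction energy in electronic energy between the separate, relaxed molecules of the two sides at PBE0-D3(BJ)/def2-SVP//B3LYP-D3(BJ)/def2-SVP in the gas phase. The row closes with a -38.5 kcal/mol reaction energy in electronic energy between the separate, relaxed molecules of the two sides at ωB97M-V/def2-TZVP//B3LYP-D3(BJ)/def2-SVP in the gas phase.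

Only now do we set each barrier against that of the geometry's own level. In electronic energy in the gas phase, the change from B3LYP-D3(BJ)/def2-SVP to M06-2X/6-31G(d)//B3LYP-D3(BJ)/def2-SVP raises the barrier, counted from the separated molecules, by 1.1 kcal/mol. In electronic energy in the gas phase, the change from B3LYP-D3(BJ)/def2-SVP to PBE0-D3(BJ)/def2-SVP//B3LYP-D3(BJ)/def2-SVP lowers the barrier, counted from the separated molecules, by 2.4 kcal/mol. In electronic energy in the gas phase, the change from B3LYP-D3(BJ)/def2-SVP to ωB97M-V/def2-TZVP//B3LYP-D3(BJ)/def2-SVP raises the barrier, counted from the separated molecules, by 6.9 kcal/mol.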